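`[H]/N=C(N)\[C:9](N)=[C:1](\[OH:6])[NH2:8]`

Three atoms make the ring where everything happens: C1, C9 and O6. I start there.

The reactant is `[H]/N=C(N)\[C:9](N)=[C:1](\[OH:6])[NH2:8]`. C1 carries the hydroxyl oxygen O6 and the amino nitrogen N8. C9 is its partner across the drawn double bond, and C9 holds an amino group of its own plus the amidine carbon. The product is `[H]/N=C(/N)[C:9](N)([OH:6])[C-:1]=[NH2+:8]`. Now O6 sits on C9. So the hydroxyl group has moved over by one carbon.

I list the bonds. C9-O6 forms. C1-O6 breaks. That is a shift of the hydroxyl group between neighbouring carbons. At the saddle point the reacting atoms close a ring of three.

What remains at C1? In the drawn product it has a formal negative charge and two neighbours, C9 and N8. N8 has a formal positive charge. C1-N8 rises to a double bond. C1-C9 drops to a single bond. C9 ends with four single bonds.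

Now the questions. How high is the barrier for this shift? How does the number move when the level changes while the structures stay as they are? What does the product end cost against the reactant end?

One convention before any number: energies are given in electronic energy at B3LYP-D3(BJ)/def2-SVP in the gas phase, unless something else is named, and a barrier is counted from the minimum at the reactant end of the path.

I take the geometry's own level to begin. For the climb the calculation gives a barrier in electronic energy above the minimum at the reactant end of the path at B3LYP-D3(BJ)/def2-SVP in the gas phase that comes to 78.2 kcal/mol. For the two ends it gives a 38.3 kcal/mol reaction energy in electronic energy between the minima at the two ends of the path at B3LYP-D3(BJ)/def2-SVP in the gas phase.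

Next I go to the level whose name stands closest. There the calculation gives a barrier in electronic energy above the minimum at the reactant end of the path at B3LYP/def2-SVP//B3LYP-D3(BJ)/def2-SVP in the gas phase that comes to 78.7 kcal/mol. As for the shift, in electronic energy in the gas phase, the change from B3LYP-D3(BJ)/def2-SVP to B3LYP/def2-SVP//B3LYP-D3(BJ)/def2-SVP moves the barrier, counted from the minimum at the reactant end of the path, by 0.6 kcal/mol, which counts as about the same. Between the ends it finds a 38.9 kcal/mol reaction energy in electronic energy between the minima at the two ends of the path at B3LYP/def2-SVP//B3LYP-D3(BJ)/def2-SVP in the gas phase.

Then the third level, again as single points on the same structures. The calculation gives a barrier in electronic energy above the minimum at the reactant end of the path at ωB97M-V/def2-TZVP//B3LYP-D3(BJ)/def2-SVP in the gas phase that comes to 75.5 kcal/mol. Between the ends it finds a 33.4 kcal/mol reaction energy in electronic energy between the minima at the two ends of the path at ωB97M-V/def2-TZVP//B3LYP-D3(BJ)/def2-SVP in the gas phase. One thing is left, the shift of the barrier against the starting level: in electronic energy in the gas phase, the change from B3LYP-D3(BJ)/def2-SVP to ωB97M-V/def2-TZVP//B3LYP-D3(BJ)/def2-SVP lowers the barrier, counted from the minimum at the reactant end of the path, by 2.7 kcal/mol.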